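A: One group separates the two amides. In `C/[C:2](=[CH:6]/O)[C:4](=[O:9])[NH:8]N` the nitrogen N8 carries an amino group, and in `C/C(=C/O)C(N)=O` it carries a hydrogen at that place. Everything else is the same atom for atom.

B: Where does that position stand relative to the reacting atoms?

A: Directly on one of them. N8 is bonded to the carbonyl carbon C4 in the reactant and to C6 in the product, as `C/[C:2]([C:4](=[O:9])[NH:8]N)=[CH:6]/O>>C[C:2](=[C:4]=[O:9])[C@H:6](O)[NH:8]N` shows. N8-C6 forms and N8-C4 breaks, and N8, C4, C2 and C6 make up a ring of four atoms at the transition state. What is left at C4 is a ketene unit.

B: The changed group sits on the migrating atom itself, then. How high is each barrier? How far has each bond to N8 come at the saddle point? Where does the step end?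

A: A convention before any energy: unless something else is named, an energy here is an electronic energy at ωB97M-V/def2-TZVP on geometries from B3LYP-D3(BJ)/def2-SVP in the gas phase, and a barrier is counted from the minimum at the reactant end of the path. On the barriers, the calculation finds that from the hydrogen member to the amino member the barrier in electronic energy above the minimum at the reactant end of the path at ωB97M-V/def2-TZVP//B3LYP-D3(BJ)/def2-SVP in the gas phase goes down by 6.2 kcal/mol, from 60.0 kcal/mol to 53.8 kcal/mol.

B: Now the transition states. N8 has to attach to C6, and I ask about that bond at once.

A: A word on the yardstick: by bond order is meant the Wiberg bond order in the IAO basis, at B3LYP-D3(BJ)/def2-SVP. For the new bond, the share of its change in bond order that N8-C6 has made at the transition state of the hydrogen member, 41%, and that at the transition state of the amino member, 38%, are about the same.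

B: And the bond by which N8 leaves the carbonyl carbon?

A: For that one, the share of its change in bond order that C4-N8 has made at the transition state of the hydrogen member, 32%, and the share of its change in bond order that N8-C4 has made at the transition state of the amino member, 30%, are about the same.

B: What do the two bonds give as an average?

A: Computed for both members, the mean share of their change in bond order that the two forming and breaking bonds have made at the transition state of the hydrogen member, 36%, and that at the transition state of the amino member, 34%, are about the same.

B: How evenly do the bonds change?

A: Side by side, the synchronicity at the transition state of the hydrogen member, 0.88, and that at the transition state of the amino member, 0.88, are about the same.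

B: Where on the path does the saddle point lie?

A: By the bond orders, the transition state is early in both members.

B: That leaves the end of the step, the ketene with the hydroxyl group and N8 both on C6.

A: For the two products, the reaction energy in electronic energy between the minima at the two ends of the path at ωB97M-V/def2-TZVP//B3LYP-D3(BJ)/def2-SVP in the gas phase for the amino member, 19.9 kcal/mol, is lower than that for the hydrogen member, 22.7 kcal/mol.

B: Do we have the barriers at the level of the geometries as well?

A: Yes, one for each. The optimised path of the one shows a barrier for the hydrogen member of 59.5 kcal/mol in electronic energy above the minimum at the reactant end of the path at B3LYP-D3(BJ)/def2-SVP in the gas phase.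

B: And the other?

A: Its path comes to a barrier for the amino member of 53.1 kcal/mol in electronic energy above the minimum at the reactant end of the path at B3LYP-D3(BJ)/def2-SVP in the gas phase.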